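Which groups sit on the reacting atoms of this step, and which bonds change between them? Take the drawing as it stands, with its labelled atoms: `CC(C)/[CH:3]=[S+:8]/[O-:1].C/[CH:7]=[CH:4]\c1ccoc1>>CC(C)[C@H:3]1[S:8][O:1][C@@H:4](c2ccoc2)[C@H:7]1C`. The step drawn here, read from left to right, is a 1,3-dipolar cycloaddition of a sulfine (a thiocarbonyl oxide) to an alkene. This sulfine has two forms, and this step starts from the one with the larger group on carbon across from the oxygen; its barrier and reaction energy count from that form alone. In the sulfine, C3 carries an isopropyl group and one hydrogen and is double-bonded to S8. S8 bears the formal positive charge, and O1, bonded to S8, bears the formal negative one. In the alkene, C7 carries a methyl group and one hydrogen. C4 carries one hydrogen and a furan ring, attached through a ring carbon that has no bond to the ring oxygen. The methyl group and the furan ring stand cis across the C7-C4 double bond. Two bonds form: C3-C7 joins the isopropyl-bearing carbon to the methyl-bearing carbon, and O1-C4 joins the oxygen to the furan-bearing carbon. C3-S8 drops to a single bond, and C7-C4 drops to a single bond. The product has a five-membered ring with sulfur and oxygen as neighbours, and neither carries a formal charge. C3, C4 and C7 are stereocentres in the product. Every structure stays as optimised in the gas phase; a solvent model changes the energy alone; as its zero a barrier has the separated molecules; one level serves throughout, B3LYP-D3(BJ)/def2-SVP, and the energies are electronic. For this step the calculation gives a barrier of 7.9 kcal/mol in the gas phase and of 8.6 kcal/mol in a conductor-like polarizable continuum model of toluene, a shift of +0.7 kcal/mol with the change of medium. With 492 steps of this class counted, the median shift of the barrier is +1.3 kcal/mol; eight of ten lie between +0.7 kcal/mol and +1.9 kcal/mol; this step is one of the counted; it lies at the lower edge of that span. With a further step of the class in view, the barrier in the conductor-like model of toluene is estimated as the one in the gas phase plus 1.3 kcal/mol; the margin that goes with the estimate is 0.6 kcal/mol, the farthest that the span runs from its median; the margin is as wide as the shift scatters in the class and says nothing of a model's accuracy. With this step's own numbers the rule reads 7.9 kcal/mol plus 1.3 kcal/mol, or 9.2 kcal/mol; the calculation in the conductor-like model of toluene gives 8.6 kcal/mol; the two lie 0.6 kcal/mol apart, inside the margin; had nothing been added, 0.7 kcal/mol would lie between the two. The def2-SVP basis is too small for the bonds of oxidised sulfur. With the geometries unchanged, a better level, ωB97M-V/def2-TZVP, gives this step a gas-phase barrier of 19.3 kcal/mol.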